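`O=[S:7]1(=O)[CH2:6][CH:10]=[CH:9][C:5](c2ccc(Cl)cc2)=[CH:3][CH2:1]1`

The sulfur S7 of `O=[S:7]1(=O)[CH2:6][CH:10]=[CH:9][C:5](c2ccc(Cl)cc2)=[CH:3][CH2:1]1` carries two oxo groups and stands in a seven-membered ring, with the carbons C1 and C6 as its two neighbours in that ring. Each of these neighbours is a methylene carbon with no substituent beyond its two hydrogens, and each is allylic: C1 is attached to the alkene carbon C3, and C6 to the alkene carbon C10. The ring's two carbon-carbon double bonds are C5-C3 and C10-C9, and the single bond C9-C5 joins them. C5, one atom along from C3, bears a para-chlorophenyl group, while C3, C9 and C10 each bear one hydrogen. The step as drawn is `O=[S:7]1(=O)[CH2:6][CH:10]=[CH:9][C:5](c2ccc(Cl)cc2)=[CH:3][CH2:1]1>>O=[S:7]=O.Clc1ccc(/[C:5](=[CH:9]/[CH:10]=[CH2:6])[CH:3]=[CH2:1])cc1`. As drawn, from left to right, this step is a cheletropic loss of sulfur dioxide from a 2,7-dihydrothiepine 1,1-dioxide to a hexa-1,3,5-triene whose middle double bond is cis along the chain. Two bonds break, C6-S7 and C1-S7, and S7 departs with its two oxygen atoms as `O=S=O`. The carbon fragment is the open chain `[CH2:6]=[CH:10]/[CH:9]=[C:5](\[CH:3]=[CH2:1])c1ccc(Cl)cc1`, in which C1 and C6 are terminal methylene carbons. C3-C1 rises to a double bond, and C6-C10 rises to a double bond at the other end of the chain. C9-C5 rises to a double bond at the aryl-bearing carbon. C5-C3 drops to a single bond, and C10-C9 drops to a single bond. On geometries from B3LYP-D3(BJ)/def2-SVP throughout: electronic energies in the gas phase, with barriers from the reactant at its lowest located minimum. The barrier of this step: 21.5 kcal/mol at B3LYP/def2-SVP; 23.3 kcal/mol at B3LYP-D3(BJ)/def2-SVP; the move, +1.8 kcal/mol. For that change the class's median is +1.6 kcal/mol over 109 steps computed alike; eight of ten lie between +0.8 kcal/mol and +1.8 kcal/mol; this step lies at the upper edge of that span. For a next step computed alike expect the barrier at B3LYP-D3(BJ)/def2-SVP within 0.8 kcal/mol of its barrier at B3LYP/def2-SVP plus the class's median: the sum lay that near in eight of ten or more of the steps counted. Two distances for this step: 1.8 kcal/mol between its barriers at B3LYP/def2-SVP and at B3LYP-D3(BJ)/def2-SVP as they stand, 0.2 kcal/mol once the median is added (23.1 kcal/mol): the latter is within the allowance. This step is one of the 109 steps counted. With the geometries unchanged, a better level, ωB97M-V/def2-TZVP, gives this step a barrier of 40.1 kcal/mol.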